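Question: which bonds are new when the two molecules of `C[N-:1][N+:5]#[C:3]c1ccc(F)cc1.CC(=O)[C:7]#[CH:8]>>CC(=O)[c:7]1[n:1](C)[n:5][c:3](-c2ccc(F)cc2)[cH:8]1` have become one, and what sits at the atoms that react? The left side holds two molecules. In `C[N-:1][N+:5]#[C:3]c1ccc(F)cc1` the nitrogen N1 carries a methyl group and the formal negative charge; the nitrogen N5 beside it carries the formal positive charge and is joined by a triple bond to C3, and C3 bears a para-fluorophenyl group. In `CC(=O)[C:7]#[CH:8]` the triple bond runs between C7 and C8: C7 bears an acetyl group, and C8 bears a hydrogen atom at the end of the chain. The step drawn here, read from left to right, is a 1,3-dipolar cycloaddition of a nitrile imine to an alkyne. The right side holds one molecule, `CC(=O)[c:7]1[n:1](C)[n:5][c:3](-c2ccc(F)cc2)[cH:8]1`, with no formal charges. It contains a five-membered ring with two adjacent nitrogen atoms and three carbon atoms. Two bonds are new: C3-C8 forms between the carbon that bears the aryl group and the alkyne carbon that bears the hydrogen, and N1-C7 forms between the methylated nitrogen and the alkyne carbon that bears the acetyl group. No bond is gone as drawn. The triple bonds C3-N5 and C8-C7 of the left side appear on the right as bonds of the ring.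

Both reaction energies are taken between the separate, relaxed molecules of the two sides, the reactant side's energy being taken off the product side's; the level is B3LYP-D3(BJ)/def2-SVP in the gas phase, for geometries and harmonic frequencies too; in this class two molecules become one; each species counts as an ideal gas at 1 atm, 298.15 K. This step's reaction energy: -120.0 kcal/mol in electronic energy, -99.1 kcal/mol in free energy; the correction is +20.9 kcal/mol. The entropy term alone comes to +16.3 kcal/mol: the product is one molecule where two moved and turned freely, and that motion is now vibration; beside the entropy term stands +4.6 kcal/mol of zero-point energy and thermal enthalpy. Whatever the class, over 22,021 computed steps in which two molecules become one, the largest with 28 non-hydrogen atoms, +18.1 kcal/mol is the median correction, and from +16.1 kcal/mol to +19.7 kcal/mol lie four in five; for a step whose class is not counted, that gives: electronic reaction energy plus 18.1 kcal/mol, margin 2.0 kcal/mol. The margin is too narrow for some kinds of joining, though, whose correction is only about 15 kcal/mol. Within the class, over 384 counted steps, the correction has its median at +20.0 kcal/mol; +18.5 kcal/mol to +21.5 kcal/mol holds four of five; this step lies inside that range. Knowing the class sharpens the estimate: add 20.0 kcal/mol to the electronic reaction energy of a further step to reach the one in free energy, margin 1.5 kcal/mol (how far that range reaches from its median); neither margin says how accurate a reaction energy is at this level: each measures the spread of the correction. Worked on this step, the rule by the count of molecules gives -101.9 kcal/mol; computed: -99.1 kcal/mol; 2.8 kcal/mol apart, outside the count's margin of 2.0 kcal/mol. With the class's median instead, -120.0 kcal/mol plus 20.0 kcal/mol makes -100.0 kcal/mol, 0.9 kcal/mol away from the computed -99.1 kcal/mol, inside the class's margin of 1.5 kcal/mol; on this step the class's rule is the closer of the two.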